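The question is which bonds the step `COc1ccc(/[C:7]([CH3:4])=[CH:8]/[CH:1]=[O:6])cc1>>COc1ccc([C:7](=[CH2:4])/[CH:8]=[CH:1]\[OH:6])cc1` makes and breaks, and what stands on each side of it. H4-O6 has to be made and H4-C4 has to be broken. As drawn, from left to right, this step is a [1,5] sigmatropic shift of hydrogen from a methyl group, cis to the carbonyl group, to the oxygen of an enone or enal, giving a dienol. On the left stands an enal, whose aldehyde carbon is C1 and whose carbonyl oxygen is O6; the methyl carbon C4 sits on C7, the other end of the carbon-carbon double bond C7-C8. On the right stands the dienol, an isomer of the enal, with a hydroxyl group on C1 and a methylene end at C4. The methyl group on the left counts three hydrogens on C4, H4 among them, and the methylene end on the right counts two. O6 bears no hydrogen on the left, and its hydrogen on the right is the former H4. C4-C7 rises to a double bond and C7-C8 drops to a single bond. C8-C1 rises to a double bond and C1-O6 drops to a single bond. C7 also bears a para-methoxyphenyl group, and C8 and C1 carry one hydrogen each. Across C8-C1 the dienol is drawn with C7 and O6 cis. Neither side carries a formal charge. Everything here is at B3LYP-D3(BJ)/def2-SVP in the gas phase, the geometries and harmonic frequencies too; for both reaction energies the reactant side's energy is taken off the product side's: a difference between the reactant and the product, each at its lowest located minimum; the class is one in which one molecule becomes another. This step's reaction energy is 9.7 kcal/mol in electronic energy and 10.2 kcal/mol with zero-point energy: a correction of +0.5 kcal/mol. Zero-point energy is what vibrations hold even at absolute zero; the number of molecules stays the same, so no free motion is traded for vibration: the correction comes from vibrations that have grown stiffer or softer. For the 14,077 computed steps of whatever class in which one molecule becomes another, the largest with 26 non-hydrogen atoms, the middle one of the corrections is 0.0 kcal/mol; four in five stay between -0.9 kcal/mol and +1.8 kcal/mol; for a step whose class is not counted, that gives: the electronic reaction energy as it stands, margin 1.8 kcal/mol. The 153 steps counted for this class have their median correction at +0.8 kcal/mol, and four in five of the corrections lie between +0.5 kcal/mol and +1.0 kcal/mol; the step told here stands at the lower end of that range. To estimate the reaction energy with zero-point energy of a further step of this class, add 0.8 kcal/mol to its electronic reaction energy and allow 0.3 kcal/mol, that range's farthest reach from its median; both margins are on the correction between the two kinds of energy, neither on the level's own error. Worked on this step, the rule by the count of molecules keeps 9.7 kcal/mol; computed: 10.2 kcal/mol; 0.5 kcal/mol apart, inside the count's margin of 1.8 kcal/mol. With the class's median instead, 9.7 kcal/mol plus 0.8 kcal/mol makes 10.5 kcal/mol, 0.3 kcal/mol away from the computed 10.2 kcal/mol, inside the class's margin of 0.3 kcal/mol; here the class's rule comes nearer.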